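`Cl[C:2]1=[CH:3]C[CH:8]=[CH:6]1.FC(F)(F)[CH:5]=[O:1]>>FC(F)(F)[C@@H:5]1[C@@H:3]2C[C@@H:8]([CH:6]=[C:2]2Cl)[O:1]1`

Of the atoms of the aldehyde group and of the diene carbons of the chlorinated ring, whose charge changes most toward the negative on the way to the transition state?

As drawn, a five-membered carbocycle with two conjugated double bonds and one chlorine meets an aldehyde that bears a trifluoromethyl group; the product is a bicycle with an oxygen in a two-atom bridge. Two bonds form, C3-C5 and C8-O1, and none breaks. For the naming, partner A is `Cl[C:2]1=[CH:3]C[CH:8]=[CH:6]1`, which bears C2, C3, C6 and C8, and partner B is `[O:1]=[CH:5]C(F)(F)F`, which bears O1 and C5. In the computed path, at the reactant end of the path the two partners lie side by side in one complex.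

The IAO charges on the labelled atoms, at B3LYP-D3(BJ)/def2-SVP, in e, each at the reactant end of the path, at the transition state and at the product end: C3 -0.18, -0.15, -0.13; C2 -0.02, 0.04, -0.01; C6 -0.16, -0.16, -0.19; C8 -0.12, 0.00, 0.09; C5 0.21, 0.11, 0.04; O1 -0.34, -0.48, -0.41.

O1 is the carbonyl oxygen of the aldehyde, bonded only to C5 in the starting structure, and among the labelled atoms O1 has become more negative by 0.14 e on the way to the transition state, more than any other. C8 is the unsubstituted terminus of the diene, placed between the ring methylene and C6, and the largest shift toward positive charge among the labelled atoms on the way to the transition state is C8's: 0.12 e. For the chlorinated ring with all its atoms, partner A as a whole bears a net charge of +0.33 e at the transition state: it has given up that much negative charge to the other partner.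

Bond by bond, the Wiberg order (IAO basis, at B3LYP-D3(BJ)/def2-SVP) at the reactant end of the path, the transition state, the product end: C3-C5 0.03, 0.52, 0.95; C8-O1 0.01, 0.26, 0.90; C2-C6 1.12, 1.39, 1.82; C3-C2 1.71, 1.28, 0.99; C6-C8 1.80, 1.47, 1.00; C5-O1 1.94, 1.44, 0.97.

C3-C5 joins the diene terminus next to the chlorine-bearing carbon to the carbonyl carbon, and C8-O1 joins the other terminus to the oxygen; at the transition state C3-C5, which forms, has gone through 53% of its change in bond order, the most among the bonds that form or break, and C8-O1, which forms, through 28%, the least.

The Wiberg orders of an atom's own changing bonds, summed at the reactant end of the path, then at the transition state, then at the product end: O1 (C8-O1 and C5-O1): 1.95, 1.70, 1.87, with its lowest value at the transition state; C8 (C8-O1 and C6-C8): 1.81, 1.73, 1.90, with a value at the transition state that is neither its lowest nor its highest by as much as 0.10.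

The reacting atoms form a ring of six atoms at the exo transition state, for which the calculation gives a barrier of 11.4 kcal/mol in electronic energy above the separated molecules at ωB97M-V/def2-TZVP//B3LYP-D3(BJ)/def2-SVP in the gas phase.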